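In `N#CC[N:3]=[N+:8]=[N-:7].CC(C)(C)C[C:2]#[CH:6]>>CC(C)(C)C[c:2]1[n:7][n:8][n:3](CC#N)[cH:6]1` two new bonds have to be made, N3-C6 and N7-C2, and no bond has to break outright. As drawn, from left to right, this step is a 1,3-dipolar cycloaddition of an azide to an alkyne. On the azide side, N3 carries the cyanomethyl group, N8 is the middle nitrogen with the formal plus charge, and N7 is the end nitrogen with the formal minus charge. On the alkyne side, C2 carries the methylene that bears the tert-butyl group, and C6 carries the hydrogen. The product `CC(C)(C)Cc1cn(CC#N)nn1` is a five-membered ring of three nitrogens and two carbons.

A synthetic chemist wants one barrier to quote from a paper, yet a barrier always belongs to some level. The saddle point and the minima on both sides were optimised at B3LYP-D3(BJ)/def2-SVP, and every other level here is a single point on those geometries. How far apart are the numbers from level to level? Which sign does each shift carry?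

For the energies that come next, the level is B3LYP-D3(BJ)/def2-SVP in the gas phase, the energies are given in electronic energy and a barrier is counted from the separated molecules, unless something else is named. The levels that keep the basis set of the geometry come up to begin with. In electronic energy in the gas phase, the change from B3LYP-D3(BJ)/def2-SVP to B3LYP/def2-SVP//B3LYP-D3(BJ)/def2-SVP raises the barrier, counted from the separated molecules, by 5.3 kcal/mol. Next, in electronic energy in the gas phase, the change from B3LYP-D3(BJ)/def2-SVP to PBE0-D3(BJ)/def2-SVP//B3LYP-D3(BJ)/def2-SVP moves the barrier, counted from the separated molecules, by 0.0 kcal/mol: the two values count as about the same. With a change of basis set as well, in electronic energy in the gas phase, the change from B3LYP-D3(BJ)/def2-SVP to M06-2X/6-31G(d)//B3LYP-D3(BJ)/def2-SVP raises the barrier, counted from the separated molecules, by 4.2 kcal/mol.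

Now the barriers themselves, in the same order, for anyone who wants a number to write down. The calculation gives a 13.7 kcal/mol barrier above the separated molecules, in electronic energy at B3LYP-D3(BJ)/def2-SVP in the gas phase. Then comes a 19.0 kcal/mol barrier above the separated molecules, in electronic energy at B3LYP/def2-SVP//B3LYP-D3(BJ)/def2-SVP in the gas phase. Next stands a 13.7 kcal/mol barrier above the separated molecules, in electronic energy at PBE0-D3(BJ)/def2-SVP//B3LYP-D3(BJ)/def2-SVP in the gas phase. The last level returns a 17.9 kcal/mol barrier above the separated molecules, in electronic energy at M06-2X/6-31G(d)//B3LYP-D3(BJ)/def2-SVP in the gas phase.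

What about the other end of the step, the triazole ring against the two starting molecules? The calculation puts the step at a reaction energy that comes to -73.8 kcal/mol between the separate, relaxed molecules of the two sides, in electronic energy at B3LYP-D3(BJ)/def2-SVP in the gas phase. Beside it stands a reaction energy that comes to -67.9 kcal/mol between the separate, relaxed molecules of the two sides, in electronic energy at B3LYP/def2-SVP//B3LYP-D3(BJ)/def2-SVP in the gas phase. Next comes a reaction energy that comes to -83.1 kcal/mol between the separate, relaxed molecules of the two sides, in electronic energy at PBE0-D3(BJ)/def2-SVP//B3LYP-D3(BJ)/def2-SVP in the gas phase. The closing value is a reaction energy that comes to -78.1 kcal/mol between the separate, relaxed molecules of the two sides, in electronic energy at M06-2X/6-31G(d)//B3LYP-D3(BJ)/def2-SVP in the gas phase. Outside that comparison, ωB97M-V/def2-TZVP, which benchmarks usually find more accurate, gives this step a barrier of 19.4 kcal/mol and a reaction energy of -73.1 kcal/mol on the same geometries.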